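`CC(=O)N(C)[C@]1(C)C[C@H:5]2[C:9](=O)[O:8][C@@H:7]1[CH:4]=[CH:1]2`

C7 carries the ring oxygen O8 and sits next to a quaternary carbon, which bears a methyl group and the nitrogen of an amide. C5 carries the carbonyl carbon C9 and sits next to a methylene group. C5 and C7 are also joined through C1 and C4, which share a double bond. O8 and C9 form the ester link of a lactone, and this link spans C5 and C7. The carbon ring of the bicycle has six atoms.

As drawn, the reaction is `CC(=O)N(C)[C@]1(C)C[C@H:5]2[C:9](=O)[O:8][C@@H:7]1[CH:4]=[CH:1]2>>O=[C:9]=[O:8].CC(=O)N(C)[C@]1(C)C[CH:5]=[CH:1][CH:4]=[CH:7]1`.

The step drawn here, read from left to right, is a retro-Diels-Alder loss of carbon dioxide from the bicyclic adduct of a 2-pyrone and an alkene.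

Which bonds must change? C5-C9 and C7-O8 break. O8-C9 rises to a double bond, C5-C1 and C4-C7 each rise to a double bond, and C1-C4 drops to a single bond. C9 and O8 leave with the carbonyl oxygen as carbon dioxide.

What should the path look like, judged from the structures alone? The forecaster pictured electrons moving around a cyclic array, so the path should run in one stage. The forecaster judged the carbon-oxygen bond more polar and more easily stretched than the stiffer carbon-carbon bond, so C7-O8 should change before C5-C9. The forecaster reasoned that carbon dioxide and a conjugated diene would bring a moderate drop in energy, so the transition state should be central. The forecaster also guessed a value for the barrier.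

Now the path, from the reactant end onward. Barriers are counted from the minimum at the reactant end of the path; unless something else is named they are given in electronic energy, in the gas phase, at B3LYP-D3(BJ)/def2-SVP. By bond order is meant the Wiberg bond order in the IAO basis. The bonds to watch are C5-C9 and C7-O8: at 4% of the stretch of the path in which the bonds change the electronic energy at B3LYP-D3(BJ)/def2-SVP in the gas phase is 13.0 kcal/mol above the minimum at the reactant end of the path, with C5-C9 at 1.52 Å (bond order 0.92), C7-O8 at 1.66 Å (0.81).

Do C5-C9 and C7-O8 change together or one after the other? The blind forecast that C7-O8 would change before C5-C9 along the path holds: along the path C7-O8 changes before C5-C9. C7-O8 is half changed at 39% of the stretch of the path in which the bonds change, while C5-C9 is half changed at 59% of that stretch.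

How many stages does the path have? The blind forecast that the path would run in one stage holds: the path runs in one stage.

Where does the transition state lie? The transition state lies at 52% of the stretch of the path in which the bonds change. For C5-C9 and C7-O8, at 52% of the stretch of the path in which the bonds change the electronic energy at B3LYP-D3(BJ)/def2-SVP in the gas phase is 34.5 kcal/mol above the minimum at the reactant end of the path, with C5-C9 at 1.79 Å (bond order 0.58), C7-O8 at 2.20 Å (0.27). The blind forecast that the transition state would be central holds: judged by how far the bond changes have come at the transition state, 55% on average (under 40% early, over 60% late), the transition state is central; the per cent of the stretch says where it lies on the way, which is another measure.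

How high is the barrier? The calculation gives a barrier in electronic energy above the minimum at the reactant end of the path at ωB97M-V/def2-TZVP//B3LYP-D3(BJ)/def2-SVP in the gas phase that comes to 41.9 kcal/mol. The path itself has a barrier in electronic energy above the minimum at the reactant end of the path at B3LYP-D3(BJ)/def2-SVP in the gas phase that comes to 34.5 kcal/mol. The blind forecast of 31.0 kcal/mol for the barrier in electronic energy above the minimum at the reactant end of the path at B3LYP-D3(BJ)/def2-SVP in the gas phase came out 3.5 kcal/mol too low.

What remains? At 52% of the stretch of the path in which the bonds change the path is not yet at its end: the energy there lies 43.1 kcal/mol above the minimum at the product end of the path. Overall the step has a reaction energy in electronic energy between the minima at the two ends of the path at B3LYP-D3(BJ)/def2-SVP in the gas phase that comes to -8.6 kcal/mol.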